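The forecaster thought first of a four-centre swap between two partners that it judged poorly prepared for it. The reactants are `CCC`, with labels `C[CH2:7]C`, and `NNC=O`, with labels `N[NH:1][CH:6]=O`. The products are `C[CH:7](C)[CH:6]=O` and `N[NH2:1]`. Reading the drawings: C7 is the middle carbon of the three-carbon chain and carries H7. N1 is the nitrogen bonded to the formyl carbon C6, and it also carries the terminal amino group. Between the reactant and product pictures, C7-C6 forms, H7-N1 forms, C7-H7 breaks and N1-C6 breaks. At the transition state the reacting atoms make a ring of four atoms.

Notes on the forecast, for my own calibration. The forecaster reasoned that neither partner offers an acidic hydrogen or a strong nucleophile. It reasoned that moving a hydrogen from carbon to nitrogen inside so small a ring should force an awkward angle at H7, and that exchanges of this kind should carry large barriers. The forecaster argued that the amide-type stabilisation of the formyl hydrazide would have to be given up as the carbon-nitrogen bond stretches, and that C6 would have to pyramidalise to accept C7. Two things were expected to help somewhat. The forecaster thought that the two methyl groups on C7 would stabilise partial radical or cationic character there. It thought that the amino group on N1 would lend electron density to the nitrogen receiving H7. The barrier was therefore expected to sit somewhat below the very top values for such exchanges. On the balance of bonds made and lost, the forecaster judged that the thermodynamics should come out close to neutral, so that the transition state should be central. From that it inferred that N1-C6 would be stretched well beyond its normal length but not broken, and that C7-C6 would still be long.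

Bond orders (Wiberg, IAO basis) and IAO charges are ours, at B3LYP-D3(BJ)/def2-SVP on the geometries of the RGD1 data set. The saddle point and the energies are that set's own: electronic energies at B3LYP-D3/TZVP in the gas phase, each side as the set optimised it, each molecule on its own. The set assigned the saddle point to this reaction with a trained classifier, and it reports no path followed from it at a DFT level.

Geometry comes before energy in these notes. For the new carbon-carbon contact, the optimised saddle point has C7-C6 at 2.16 Å at the transition state. On that distance: the forecast of 2.10 Å for C7-C6 came out 0.06 Å too short, which counts as a hit. The bond between the formyl carbon and its nitrogen comes next, and the same structure shows N1-C6 at 1.59 Å. The forecast of 1.90 Å for N1-C6 came out 0.31 Å too long. The two bonds to the hydrogen complete the ring, with C7-H7 at 1.53 Å and H7-N1 at 1.21 Å.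

Now the bond orders, which say how much of each bond is there in this one picture. For the two forming bonds, the bond order of C7-C6 at the transition state, 0.37, is smaller than that of H7-N1, 0.50. For the two breaking bonds, the bond order of C7-H7 at the transition state, 0.27, is smaller than that of N1-C6, 0.76.

Converted into shares of each bond's change between reactant and product: C7-H7 stands at 72% of its change in bond order at the transition state, and H7-N1 stands at 54% of its change in bond order. The two bonds at C6 go like this: C7-C6 stands at 38% of its change in bond order, and N1-C6 stands at 38% of its change in bond order. Worth writing down separately: at the transition state, N1-C6 is less advanced than C7-H7. Averaging is done for me: on average the four forming and breaking bonds stand at 50% of their change in bond order at the transition state. As for where the saddle point sits between the two sides, the blind forecast that the transition state would be central holds: the transition state is central.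

Energies to finish. Comparing the two sides gives a reaction energy that comes to 18.3 kcal/mol. At this level, with each molecule on its own, that is more uphill than the forecaster's guess of close to neutral. For the back reaction the data set has a reverse barrier of 60.0 kcal/mol above the separate products. In the forward direction the calculation finds a 78.2 kcal/mol barrier above the separate reactants. Regarding that height, the blind forecast of 58.0 kcal/mol for the barrier came out 20.2 kcal/mol too low.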